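I start with what is drawn. The diazo partner is `C[CH:9]=[N+:5]=[N-:1]`. C9 carries a methyl group and one hydrogen, N5 sits in the middle with the positive formal charge, and N1 is the terminal nitrogen with the negative one. The alkene is `[CH2:6]=[C:4](C)CC`. C4 bears a methyl and an ethyl group. C6 is a plain methylene end.

Now the bonds. C9-C4 forms. N1-C6 forms. The reacting atoms C9, N5, N1, C6 and C4 make a ring of five atoms. The product is `CC[C@@:4]1(C)[CH2:6][N:1]=[N:5][C@@H:9]1C`, where C4 has four carbon neighbours and stands next to the methyl-bearing C9.

What would one expect for the height? The forecaster reasoned that neither partner has any electronic help. It thought that the alkyl groups on the alkene would hurt the pairing of the two. It also expected the substituents around the new carbon-carbon bond to get in each other's way. The barrier should therefore lie on the upper side for this kind of addition. For the reaction energy, the forecaster argued that two pi bonds would be traded for two sigma bonds. It judged the diazo group to be rich in energy, so a strong release was expected.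

I need a convention now: the level is ωB97M-V/def2-TZVP//B3LYP-D3(BJ)/def2-SVP in the gas phase and the energies are given in electronic energy, unless something else is named; a barrier is counted from the separated molecules. With that fixed, I get a barrier of 18.3 kcal/mol in electronic energy above the separated molecules at ωB97M-V/def2-TZVP//B3LYP-D3(BJ)/def2-SVP in the gas phase. The blind forecast of 24.0 kcal/mol for the barrier in electronic energy above the separated molecules at ωB97M-V/def2-TZVP//B3LYP-D3(BJ)/def2-SVP in the gas phase was 5.7 kcal/mol too high. For the energy of the whole step, the blind forecast of -35.0 kcal/mol for the reaction energy in electronic energy between the separate, relaxed molecules of the two sides at ωB97M-V/def2-TZVP//B3LYP-D3(BJ)/def2-SVP in the gas phase was 3.8 kcal/mol too high.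

Next question: from where do I count? The two partners can form a complex, and from it I find a barrier of 21.4 kcal/mol in electronic energy above the complex of the two partners at ωB97M-V/def2-TZVP//B3LYP-D3(BJ)/def2-SVP in the gas phase. At the geometry's own level, counted from the complex of the two partners the barrier in electronic energy at B3LYP-D3(BJ)/def2-SVP in the gas phase is 4.5 kcal/mol higher than counted from the separated molecules. The depth of the complex is no sharp number here: in a double-zeta basis close partners borrow each other's basis functions, and that lowers both the complex and the transition state by a few kcal/mol against the separated molecules.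

Then the level, on the same geometries: the barrier in electronic energy above the separated molecules in the gas phase, always with the saddle point and the minima on both sides as optimised at B3LYP-D3(BJ)/def2-SVP, comes to 14.6 kcal/mol at B3LYP-D3(BJ)/def2-SVP, 17.1 kcal/mol at B3LYP-D3(BJ)/def2-TZVP, 17.1 kcal/mol at M06-2X/6-311+G(d,p), 15.8 kcal/mol at M06-2X/6-31G(d) and 18.3 kcal/mol at ωB97M-V/def2-TZVP. I take the shifts one at a time. For the basis alone, in electronic energy in the gas phase, the change from B3LYP-D3(BJ)/def2-SVP to B3LYP-D3(BJ)/def2-TZVP//B3LYP-D3(BJ)/def2-SVP raises the barrier, counted from the separated molecules, by 2.5 kcal/mol. With the other functional, in electronic energy in the gas phase, the change from B3LYP-D3(BJ)/def2-SVP to M06-2X/6-31G(d)//B3LYP-D3(BJ)/def2-SVP raises the barrier, counted from the separated molecules, by 1.2 kcal/mol. And finally, in electronic energy in the gas phase, the change from B3LYP-D3(BJ)/def2-SVP to M06-2X/6-311+G(d,p)//B3LYP-D3(BJ)/def2-SVP raises the barrier, counted from the separated molecules, by 2.5 kcal/mol.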